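`CC(C)/[CH:2]=[S+:6]/[O-:3].COC(=O)O[CH:5]=[CH2:7]`

Two bonds have to be made, C2-C7 and O3-C5, and the drawing shows where: `CC(C)/[CH:2]=[S+:6]/[O-:3].COC(=O)O[CH:5]=[CH2:7]>>COC(=O)O[C@@H:5]1[O:3][S:6][C@H:2](C(C)C)[CH2:7]1`. Nothing is drawn as broken outright, but C2-S6 drops to a single bond and C7-C5 drops to a single bond. C2 carries the isopropyl group and C5 the methoxycarbonyloxy group. In the product, S6, O3, C5, C7 and C2 make a ring of five atoms. As drawn, from left to right, this step is a 1,3-dipolar cycloaddition of a sulfine (a thiocarbonyl oxide) to an alkene. This sulfine has two forms, and this step starts from the one with the larger group on carbon across from the oxygen; its barrier and reaction energy count from that form alone.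

What has to be known before a barrier means anything? Where the geometries come from, to begin with. The saddle point and the minima on both sides were optimised at B3LYP-D3(BJ)/def2-SVP in the gas phase, and every other level here is a single point on those geometries. At the saddle point the reacting atoms form a ring of five atoms, and the shape is endo. How high is the barrier on these geometries? How much of that number belongs to the level? And what of the reaction energy?

Any energy needs its terms stated: unless something else is named, an energy here is an electronic energy at B3LYP-D3(BJ)/def2-SVP in the gas phase and a barrier is counted from the separated molecules. The value to hold the others against is a barrier that comes to 6.7 kcal/mol above the separated molecules, in electronic energy at B3LYP-D3(BJ)/def2-SVP in the gas phase. What does a change of level do to it? Two single points keep the reference functional with its dispersion term and exchange the basis set. The first of them has a barrier that comes to 7.2 kcal/mol above the separated molecules, in electronic energy at B3LYP-D3(BJ)/6-31G(d)//B3LYP-D3(BJ)/def2-SVP in the gas phase. The second has a barrier that comes to 15.7 kcal/mol above the separated molecules, in electronic energy at B3LYP-D3(BJ)/def2-TZVP//B3LYP-D3(BJ)/def2-SVP in the gas phase. Three levels remain, each with a name of its own. Next comes a barrier that comes to 16.1 kcal/mol above the separated molecules, in electronic energy at B3LYP/6-31G(d)//B3LYP-D3(BJ)/def2-SVP in the gas phase. Then there is a barrier that comes to 9.4 kcal/mol above the separated molecules, in electronic energy at M06-2X/6-31G(d)//B3LYP-D3(BJ)/def2-SVP in the gas phase. The last single point brings a barrier that comes to 17.6 kcal/mol above the separated molecules, in electronic energy at ωB97M-V/def2-TZVP//B3LYP-D3(BJ)/def2-SVP in the gas phase.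

How far apart do the two sides of the drawn reaction lie? The reference level has a -50.0 kcal/mol reaction energy between the separate, relaxed molecules of the two sides, in electronic energy at B3LYP-D3(BJ)/def2-SVP in the gas phase. The two basis-set single points have a -48.5 kcal/mol reaction energy between the separate, relaxed molecules of the two sides, in electronic energy at B3LYP-D3(BJ)/6-31G(d)//B3LYP-D3(BJ)/def2-SVP in the gas phase and a -30.9 kcal/mol reaction energy between the separate, relaxed molecules of the two sides, in electronic energy at B3LYP-D3(BJ)/def2-TZVP//B3LYP-D3(BJ)/def2-SVP in the gas phase. The remaining three, in the same sequence, begin with a -39.9 kcal/mol reaction energy between the separate, relaxed molecules of the two sides, in electronic energy at B3LYP/6-31G(d)//B3LYP-D3(BJ)/def2-SVP in the gas phase. Then comes a -57.8 kcal/mol reaction energy between the separate, relaxed molecules of the two sides, in electronic energy at M06-2X/6-31G(d)//B3LYP-D3(BJ)/def2-SVP in the gas phase. The sequence closes with a -40.6 kcal/mol reaction energy between the separate, relaxed molecules of the two sides, in electronic energy at ωB97M-V/def2-TZVP//B3LYP-D3(BJ)/def2-SVP in the gas phase.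

A sceptic still wants each barrier set against the reference, one level at a time, and the basis-set pair comes up again at the start. With B3LYP-D3(BJ)/def2-SVP as the reference, B3LYP-D3(BJ)/6-31G(d)//B3LYP-D3(BJ)/def2-SVP moves the barrier, counted from the separated molecules, by no more than 0.5 kcal/mol, in electronic energy in the gas phase: the two values count as about the same. For the second of that pair, with B3LYP-D3(BJ)/def2-SVP as the reference, B3LYP-D3(BJ)/def2-TZVP//B3LYP-D3(BJ)/def2-SVP gives a barrier, counted from the separated molecules, that is 9.0 kcal/mol higher, in electronic energy in the gas phase. Among the three remaining levels, with B3LYP-D3(BJ)/def2-SVP as the reference, B3LYP/6-31G(d)//B3LYP-D3(BJ)/def2-SVP gives a barrier, counted from the separated molecules, that is 9.4 kcal/mol higher, in electronic energy in the gas phase. The next one stands like this: with B3LYP-D3(BJ)/def2-SVP as the reference, M06-2X/6-31G(d)//B3LYP-D3(BJ)/def2-SVP gives a barrier, counted from the separated molecules, that is 2.7 kcal/mol higher, in electronic energy in the gas phase. For the last single point, with B3LYP-D3(BJ)/def2-SVP as the reference, ωB97M-V/def2-TZVP//B3LYP-D3(BJ)/def2-SVP gives a barrier, counted from the separated molecules, that is 10.9 kcal/mol higher, in electronic energy in the gas phase.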